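What exactly is the barrier of this step, and how many numbers can carry that name?

Look first at what sits on the reacting atoms in `Br[C:3]#[N+:7][O-:1].c1coc([C:9]2=[CH:8]CCCC2)n1>>Br[C:3]1=[N:7][O:1][C@H:8]2CCCC[C@@:9]12c1ncco1`. C3 carries a bromine and is triply bonded to N7, which bears O1. In the other molecule, C9 carries the oxazole ring and C8 carries one hydrogen, and both atoms belong to a six-membered ring. On the right of the arrow, C3-C9 and O1-C8 are new bonds, C3-N7 drops to a double bond, and C9-C8 drops to a single bond. C3, N7, O1, C8 and C9 thus close a five-membered ring fused to the six-membered one, and C9 is now a quaternary centre.

As drawn, from left to right, this step is a 1,3-dipolar cycloaddition of a nitrile oxide to an alkene.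

The forecaster expected this orientation to bring the bromine-bearing carbon close to the oxazole ring, and it reasoned that this would raise the barrier somewhat. It thought that conjugation of the oxazole ring with the alkene should compensate in part. The forecaster reasoned that trading two pi bonds for two sigma bonds should release a great deal of energy. It thought that the lost conjugation and the quaternary centre would take some of that back.

One saddle point carries several correct numbers, so let us take them one at a time. Before any of them, fix the convention: unless something else is named, barriers are counted from the separated molecules and given in electronic energy, in the gas phase, at ωB97M-V/def2-TZVP//B3LYP-D3(BJ)/def2-SVP. The calculation starts from a barrier that comes to 13.3 kcal/mol in electronic energy above the separated molecules at ωB97M-V/def2-TZVP//B3LYP-D3(BJ)/def2-SVP in the gas phase. On the height of this climb, the blind forecast of 15.5 kcal/mol for the barrier in electronic energy above the separated molecules at ωB97M-V/def2-TZVP//B3LYP-D3(BJ)/def2-SVP in the gas phase proved 2.2 kcal/mol too high.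

Zero-point energy is the next term, and with it the calculation arrives at a barrier that comes to 13.8 kcal/mol in electronic energy with zero-point energy above the separated molecules at ωB97M-V/def2-TZVP//B3LYP-D3(BJ)/def2-SVP in the gas phase. The barrier, counted from the separated molecules, moves by 0.5 kcal/mol when electronic energy with zero-point energy takes the place of electronic energy at B3LYP-D3(BJ)/def2-SVP in the gas phase: the two values count as about the same.

The enthalpy of activation is the heat content of the saddle point minus that of the separated molecules, with vibrational and thermal energy included. This kind of energy yields a barrier that comes to 13.2 kcal/mol in enthalpy above the separated molecules at ωB97M-V/def2-TZVP//B3LYP-D3(BJ)/def2-SVP in the gas phase. The barrier, counted from the separated molecules, moves by 0.1 kcal/mol when enthalpy takes the place of electronic energy at B3LYP-D3(BJ)/def2-SVP in the gas phase: the two values count as about the same.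

Free energy comes next, with a barrier that comes to 26.2 kcal/mol in free energy (harmonic, 1 atm) above the separated molecules at ωB97M-V/def2-TZVP//B3LYP-D3(BJ)/def2-SVP in the gas phase. The barrier, counted from the separated molecules, rises by 12.9 kcal/mol when free energy (harmonic, 1 atm) takes the place of electronic energy at B3LYP-D3(BJ)/def2-SVP in the gas phase. Beside it stands a barrier that comes to 26.4 kcal/mol in free energy (low modes after Grimme, 1 atm) above the separated molecules at ωB97M-V/def2-TZVP//B3LYP-D3(BJ)/def2-SVP in the gas phase. A change of standard state brings a barrier that comes to 24.3 kcal/mol in free energy (harmonic, 1 M) above the separated molecules at ωB97M-V/def2-TZVP//B3LYP-D3(BJ)/def2-SVP in the gas phase. The last of this family is a barrier that comes to 24.6 kcal/mol in free energy (low modes after Grimme, 1 M) above the separated molecules at ωB97M-V/def2-TZVP//B3LYP-D3(BJ)/def2-SVP in the gas phase.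

Now keep the structures and vary the method. Level after level on the same structures (the saddle point and the minima on both sides, from B3LYP-D3(BJ)/def2-SVP), the barrier in electronic energy above the separated molecules in the gas phase reads 8.3 kcal/mol at B3LYP-D3(BJ)/def2-SVP, 17.3 kcal/mol at B3LYP/6-31G(d), 12.1 kcal/mol at PBE0-D3(BJ)/def2-TZVP and 13.3 kcal/mol at ωB97M-V/def2-TZVP. On the first comparison, from B3LYP-D3(BJ)/def2-SVP to B3LYP/6-31G(d)//B3LYP-D3(BJ)/def2-SVP the barrier, counted from the separated molecules, rises by 9.0 kcal/mol; both barriers are in electronic energy in the gas phase. On the second, from B3LYP-D3(BJ)/def2-SVP to PBE0-D3(BJ)/def2-TZVP//B3LYP-D3(BJ)/def2-SVP the barrier, counted from the separated molecules, rises by 3.8 kcal/mol; both barriers are in electronic energy in the gas phase.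

Finally, look at where the step leads. The path ends with a -51.9 kcal/mol reaction energy in electronic energy between the minima at the two ends of the path at ωB97M-V/def2-TZVP//B3LYP-D3(BJ)/def2-SVP in the gas phase. Its counterpart is a -41.1 kcal/mol reaction energy in electronic energy between the minima at the two ends of the path at B3LYP-D3(BJ)/def2-SVP in the gas phase. The calculation also yields a -54.8 kcal/mol reaction energy in electronic energy between the separate, relaxed molecules of the two sides at ωB97M-V/def2-TZVP//B3LYP-D3(BJ)/def2-SVP in the gas phase. The blind forecast of -42.0 kcal/mol for the reaction energy in electronic energy between the separate, relaxed molecules of the two sides at ωB97M-V/def2-TZVP//B3LYP-D3(BJ)/def2-SVP in the gas phase proved 12.8 kcal/mol too high.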